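The bonds to make and break are read from `C[C:7](C)=[CH:10]OC(F)(F)F.C[C:9](=[O:3])[O:6][OH:5]>>C[C:7]1(C)[C@H:10](OC(F)(F)F)[O:5]1.C[C:9]([OH:3])=[O:6]`: C7-O5, C10-O5 and H5-O3 form, while O5-H5 and O5-O6 break.

The step drawn here, read from left to right, is an epoxidation of an alkene by a peracid (the Prilezhaev reaction).

What are the two molecules on the left? `C[C:7](C)=[CH:10]OC(F)(F)F` is the alkene, with a double bond between C7 and C10. C7 carries two methyl groups. C10 carries one hydrogen and an oxygen that bears a trifluoromethyl group. `C[C:9](=[O:3])[O:6][OH:5]` is the peracid: C9 carries a methyl group, a double bond to O3 and a single bond to O6, and the chain runs on from O6 to O5 and ends at H5.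

What stands on the right? `C[C:7]1(C)[O:5][C@H:10]1OC(F)(F)F` is the epoxide, a three-membered ring with one oxygen in it. That oxygen is O5, and in the ring C7-C10 drops to a single bond.

What becomes of the rest of the peracid? It leaves as `C[C:9](=[O:6])[OH:3]`, acetic acid, in which O3 is the hydroxyl oxygen. There C9-O3 drops to a single bond and O6-C9 rises to a double bond.

Both levels are run on one set of geometries, from B3LYP-D3(BJ)/def2-SVP; reaction energies are differences between the separate, relaxed molecules of the two sides; the comparison is of electronic energies in the gas phase.

At B3LYP-D3(BJ)/def2-SVP this step's reaction energy is -52.6 kcal/mol; at B3LYP-D3(BJ)/def2-TZVP it is -49.7 kcal/mol; the shift is +2.9 kcal/mol.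

Within the class, over 503 counted steps, the median shift is +2.8 kcal/mol, with eight of ten between +2.3 kcal/mol and +3.4 kcal/mol; this step is among those counted and lies inside that span.

With a further step of this class in hand, its reaction energy at B3LYP-D3(BJ)/def2-SVP plus 2.8 kcal/mol stands for the one at B3LYP-D3(BJ)/def2-TZVP, usually to within 0.6 kcal/mol, as far as that span reaches from the median; the margin tells how well the one level can stand in for the other in this class, not how accurate either is.

For this step the rule yields -52.6 kcal/mol plus 2.8 kcal/mol, that is -49.8 kcal/mol, against -49.7 kcal/mol at B3LYP-D3(BJ)/def2-TZVP, a gap of 0.1 kcal/mol, inside the margin.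

How often such an estimate holds was counted on some computed cases of the class; for further cases it may hold less often.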